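Picture yourself in the forecaster's seat. What could it see? Only the drawn reactant `C[C:1](C)=[N:4][CH:7](C)[CH:8]=O` and the drawn product `C[C:1](C)(/[N:4]=[CH:7]/C)[CH:8]=O`, the list of bonds that change, and the method. What could it not see? Any number from the calculation.

Read the drawing with me. In the reactant the formyl carbon C8 is bonded to C7, and C1 carries two methyl groups and a double bond to N4. In the product C8 is bonded to C1, and the double bond stands between N4 and C7. So C1-C8 forms and C7-C8 breaks. C1-N4 drops to a single bond, and C7-N4 rises to a double bond. The reacting atoms C1, N4, C7 and C8 make a ring of four at the saddle point.

How did the forecast run? The forecaster pictured the formyl carbon bridging the two carbons, with the nitrogen expected to relay the shift of electrons between them. It reasoned that the carbonyl group could take up electron density and so make such a migration feasible at all. It also reasoned that a neutral, closed-shell imine has no charged or radical centre to drive the shift, so the barrier should be very high. The forecaster judged the two imines to be close in energy, so it expected a central transition state. Both partial carbon-carbon bonds should then be stretched to similar lengths, and the forming bond was expected to be a little longer than the breaking one.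

Now to the calculation, and to whose numbers these are. The saddle point and the energies, at B3LYP-D3/TZVP, come from the RGD1 data set, which assigned the saddle point to this reaction with a trained classifier and reports no path followed from it at a DFT level; ours, on the data set's geometries, are the bond orders and charges, at B3LYP-D3(BJ)/def2-SVP. A word on convention: unless something else is named, an energy here is an electronic energy at B3LYP-D3/TZVP in the gas phase, and a barrier is counted from the reactant as the data set optimised it on its own.

What does the saddle point look like? The calculation gives 2.09 Å for C1-C8 and 2.08 Å for C7-C8 at the transition state. You will also want bond orders, and for these by bond order is meant the Wiberg bond order in the IAO basis, by charge the IAO charge, at B3LYP-D3(BJ)/def2-SVP on the data set's geometries. For the two carbon-carbon bonds the calculation gives a bond order of 0.38 for C1-C8 at the transition state and a bond order of 0.39 for C7-C8. For the two bonds to nitrogen it gives a bond order of 1.33 for C7-N4 and a bond order of 1.29 for C1-N4. On how far the change has come: the two forming and breaking bonds have made 50% of their change in bond order on average.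

How high is the climb? The calculation gives a barrier in electronic energy at B3LYP-D3/TZVP in the gas phase (above the reactant as the data set optimised it on its own) that comes to 67.8 kcal/mol. Between the two sides it gives a 2.5 kcal/mol reaction energy in electronic energy at B3LYP-D3/TZVP in the gas phase (between the molecules of the two sides, each as the data set optimised it on its own). For the way back it gives a 65.2 kcal/mol reverse barrier in electronic energy at B3LYP-D3/TZVP in the gas phase (above the product as the data set optimised it on its own).

That leaves the verdicts, item by item. On the forming bond: the blind forecast of 2.05 Å for C1-C8 at the transition state was 0.04 Å too short, which counts as a hit. On the breaking bond: the forecast of 1.98 Å for C7-C8 was 0.10 Å too short, which counts as a hit. On the position of the saddle point: the blind forecast that the transition state would be central holds: this is a central transition state. On the barrier: the blind forecast of 48.0 kcal/mol for the barrier in electronic energy at B3LYP-D3/TZVP in the gas phase (above the reactant as the data set optimised it on its own) was 19.8 kcal/mol too low.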